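`[CH2:7]=[S+:2][O-:1].CO[CH:5]=[CH2:3]`

As drawn, a methoxy group sits on C5, one end of a carbon-carbon double bond whose other end, C3, is a bare methylene end. Facing it is a chain of three atoms: C7, another methylene end, is double-bonded to S2, which bears a formal positive charge, and S2 is joined to O1, which bears a formal negative charge. Partner A is `[CH2:7]=[S+:2][O-:1]`, which bears O1, S2 and C7, and partner B is `[CH2:3]=[CH:5]OC`, which bears C3 and C5. The product is a saturated ring of five atoms, C5, O1, S2, C7 and C3, and it carries no formal charges. Two bonds form, C7-C3 and O1-C5. C7-S2 drops to a single bond, and C3-C5 drops to a single bond. The methoxy group stays on C5, the carbon that receives the new carbon-oxygen bond. Several questions stay open from the drawing alone. Do the two new bonds come on at one pace, or does one of them run ahead? Does the path pass through an intermediate? Which partner gives electrons to the other, and what does it cost to bend each one into its reacting shape? How high is the barrier, and where does the step end?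

The path leads through an exo transition state, in which the reacting atoms form a ring of five atoms. This structure has a single imaginary frequency of 363i cm-1 and lengths of 2.14 Å for C7-C3 and 2.52 Å for O1-C5 at the transition state. For comparison, the finished ring has C7-C3 at 1.53 Å at the product end of the path and O1-C5 at 1.41 Å. To say how far each bond has come, a measure of bond order is needed: the bond orders are of Wiberg's kind, in the IAO basis and the charges are IAO charges, at B3LYP-D3(BJ)/def2-SVP. C7-C3 stands at 40% of its change in bond order at the transition state, and O1-C5 stands at 18% of its change in bond order. As for the sequence, along the path C7-C3 changes before O1-C5, and the path runs in one stage. Of the stretching of the two forming bonds in the imaginary mode, C7-C3 makes up 87%. Of the bonds that carry over into the ring, the optimised structure has C7-S2 with a bond order of 1.35 at the transition state, C3-C5 with a bond order of 1.49 and S2-O1 with a bond order of 1.14. The two forming bonds have made 29% of their change in bond order on average, and the saddle point is early.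

Energies enter with the question of the electrons, and from here on energies are given in free energy (harmonic, 1 M) at ωB97M-V/def2-TZVP//B3LYP-D3(BJ)/def2-SVP in the gas phase, unless something else is named, and a barrier is counted from the complex of the two partners. The gap from the HOMO of partner A to the LUMO of partner B at B3LYP-D3(BJ)/def2-SVP, 8.0 eV, is larger than the gap from the HOMO of partner B to the LUMO of partner A at B3LYP-D3(BJ)/def2-SVP, 3.8 eV. In the calculation, partner B has given up 0.20 e of charge at the transition state, and partner A has taken up 0.20 e of charge at the transition state. What does the bending cost? The electronic distortion energy of partner B at B3LYP-D3(BJ)/def2-SVP in the gas phase, 7.7 kcal/mol, is smaller than that of partner A, 11.6 kcal/mol. How high, then, is the barrier from the complex? Keeping the structures of the saddle point and of the minima on both sides as B3LYP-D3(BJ)/def2-SVP gave them, the barrier in free energy (harmonic, 1 M) above the complex of the two partners in the gas phase is 14.7 kcal/mol at B3LYP-D3(BJ)/def2-SVP, 14.0 kcal/mol at B3LYP-D3(BJ)/6-31G(d), 16.5 kcal/mol at M06-2X/6-311+G(d,p), 13.7 kcal/mol at PBE0-D3(BJ)/def2-SVP and 22.0 kcal/mol at ωB97M-V/def2-TZVP. The path ends with a -30.3 kcal/mol reaction energy in free energy (harmonic, 1 M) between the minima at the two ends of the path at ωB97M-V/def2-TZVP//B3LYP-D3(BJ)/def2-SVP in the gas phase.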